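Which bonds have to be made and broken in `C[Si](C)(C)[C:4]1=[CH:10][CH2:7][CH2:6][CH:11]=[CH:1]1.Cl[C:3]#[CH:8]>>C[Si](C)(C)[c:4]1[cH:10][cH:7][cH:6][cH:11][cH:1]1.Cl[CH:3]=[CH2:8]`, and what is each molecule on the two sides?

As drawn, from left to right, this step is a transfer of two hydrogens from a cyclohexadiene to an alkyne, drawn as one step.

Two bonds have to be made, H7-C8 and H6-C3, and two have to be broken, H7-C7 and C6-H6. On the left stands the cyclohexadiene, a six-membered carbon ring with double bonds at C4-C10 and C11-C1, joined through the single bond C1-C4. C4 carries a trimethylsilyl group. C7 and C6 are neighbouring ring methylene carbons, each with two hydrogens; H7 is one of the pair on C7 and H6 one of the pair on C6. Beside the ring stands chloroethyne, whose triple bond C8-C3 has chlorine on C3 and one hydrogen on C8. On the right stands trimethylsilylbenzene, with a benzene ring in which C7 and C6 each carry one hydrogen. Beside it stands chloroethene: C3 bears chlorine and the former H6, C8 bears the former H7 beside its own hydrogen, and C8-C3 is a double bond.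

The geometries come from B3LYP-D3(BJ)/def2-SVP and stay the same at both levels; all energies are electronic energies in the gas phase; reaction energies are differences between the separate, relaxed molecules of the two sides. From B3LYP-D3(BJ)/def2-SVP to ωB97M-V/def2-TZVP this step's reaction energy goes from -60.9 kcal/mol to -56.7 kcal/mol; the shift is +4.2 kcal/mol. In this class, with 46 steps counted, the median shift is +4.2 kcal/mol and eight of ten fall between +3.3 kcal/mol and +5.3 kcal/mol; this step is among those counted and lies inside that span. For a further step in this class, the estimate of the reaction energy at ωB97M-V/def2-TZVP is the value at B3LYP-D3(BJ)/def2-SVP plus 4.2 kcal/mol, usually to within 1.1 kcal/mol (how far that span reaches from its median); such a margin covers the move from one level to the other and says nothing of the error left at the second. Worked on this step, -60.9 kcal/mol plus 4.2 kcal/mol makes -56.7 kcal/mol: the value at ωB97M-V/def2-TZVP, to the tenth; without the median shift the two values lie 4.2 kcal/mol apart.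

How often such an estimate holds was counted on some computed cases of the class; for further cases it may hold less often.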